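Read from the structures, the step is `CCO[C:9](=O)[O:7]/[CH:2]=[CH:8]\[CH:4]=[N:3]\C>>CCO[C:9](=O)[N:3](C)/[CH:4]=[CH:8]\[CH:2]=[O:7]`. The step drawn here, read from left to right, is a 1,5-shift of an acyl group from oxygen to nitrogen.

What sits at the reacting atoms? C9 is the carbonyl carbon of an ethyl carbonate: it bears a doubly bonded oxygen, an ethoxy group and O7. O7 is the link to the chain, where it stands on C2. N3, at the far end of that chain, is an imine nitrogen: it carries a methyl group and is doubly bonded to C4.

What lies between O7 and N3? A chain of three carbons, C2, C8 and C4, each bearing one hydrogen. C2 and C8 share a double bond, and C8 is singly bonded to C4.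

Which bonds change? N3-C9 forms and O7-C9 breaks. Along the chain, C2-O7 rises to a double bond, C8-C2 drops to a single bond, C4-C8 rises to a double bond and N3-C4 drops to a single bond.

What is new in the product? C2 is now an aldehyde carbon, doubly bonded to O7, and N3 is the nitrogen of an ethyl carbamate, bearing C9, the methyl group and C4.

Both barriers are electronic energies in the gas phase, counted from the reactant at its lowest located minimum, on geometries from B3LYP-D3(BJ)/def2-SVP. 17.1 kcal/mol at M06-2X/def2-TZVP, 16.3 kcal/mol at ωB97M-V/def2-TZVP: this step's barrier moves by -0.8 kcal/mol between the two. Over 146 steps of the class, computed alike, that change has a median of -0.9 kcal/mol; its middle eight tenths run from -1.8 kcal/mol to -0.5 kcal/mol: this step lies inside that span. To estimate the barrier at ωB97M-V/def2-TZVP of a next step computed alike, take its barrier at M06-2X/def2-TZVP, add the median of the class and keep 0.9 kcal/mol as allowance; eight of ten or more of the counted steps lay inside. If nothing is added, this step's barrier at M06-2X/def2-TZVP is 0.8 kcal/mol off the one at ωB97M-V/def2-TZVP; the sum with the median, 16.2 kcal/mol, is 0.1 kcal/mol off, within the allowance. This step is one of the 146 steps counted.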